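Start with what is on the page. The nitrile oxide `[O-:7][N+:6]#[C:9]Cl` has a chlorine on C9, and C9 is joined through N6 to O7, with the negative formal charge on O7 and the positive one on N6. The vinyl ketone `[CH2:4]=[CH:3]C(=O)C(C)(C)C` has a tert-butyl ketone on C3, and its other alkene carbon, C4, is a plain methylene end.

Each end of the nitrile oxide has to meet one alkene carbon, and there are two ways to pair them. On the substituted carbon at oxygen path, C9-C4 and O7-C3 form, giving `CC(C)(C)C(=O)[C@H:3]1[CH2:4][C:9](Cl)=[N:6][O:7]1`. On the substituted carbon at carbon path, C9-C3 and O7-C4 form, giving `CC(C)(C)C(=O)[C@@H:3]1[CH2:4][O:7][N:6]=[C:9]1Cl`. Either way two bonds form and a ring of five atoms closes. C3-C4 drops to a single bond, and C9-N6 drops to a double bond.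

From the structures one would expect the tert-butyl ketone to leave the alkene short of electrons, with the largest coefficient of its empty orbital on C4. The forecaster reasoned that orbital matching between these partners would be weak. It expected the choice to rest on the orbital shape of the nitrile oxide and on the room around each alkene carbon. The forecaster thought that C9 would have the larger coefficient in the orbital that matters. C9 should then prefer C4, the unsubstituted and most exposed carbon. That pairing would also put O7, the small end, next to C3 and its tert-butyl ketone. The forecaster argued that the other pairing would push the chlorinated C9 against the ketone group and, mistakenly, that it would join the ends with the weaker coefficients; on the ranking above, it joins a stronger end to a weaker one in each new bond. The forecaster expected that the substituted carbon at oxygen path would have the lower barrier. It guessed a size for the gap as well.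

What follows is electronic energy at ωB97M-V/def2-TZVP on geometries from B3LYP-D3(BJ)/def2-SVP in the gas phase wherever nothing else is named, with each barrier counted from the separated molecules. The blind forecast that the substituted carbon at oxygen path would have the lower barrier holds: the barrier in electronic energy above the separated molecules at ωB97M-V/def2-TZVP//B3LYP-D3(BJ)/def2-SVP in the gas phase on the substituted carbon at oxygen path, 5.0 kcal/mol, is lower than that on the substituted carbon at carbon path, 8.2 kcal/mol. On the size of the margin, the blind forecast of 2.5 kcal/mol for the gap by which the substituted carbon at oxygen path would lie below the other, both barriers taken in electronic energy above the separated molecules at ωB97M-V/def2-TZVP//B3LYP-D3(BJ)/def2-SVP in the gas phase, came out 0.7 kcal/mol too small, which counts as a hit.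

The substituted carbon at oxygen path is favoured over the substituted carbon at carbon path, of the paths computed. Put as one number, the barrier in electronic energy above the separated molecules at ωB97M-V/def2-TZVP//B3LYP-D3(BJ)/def2-SVP in the gas phase of the substituted carbon at oxygen path lies 3.2 kcal/mol below that of the substituted carbon at carbon path.

What do the two transition states look like? In both the reacting atoms form a ring of five atoms, and the ketone's carbonyl group is s-cis to the reacting C3-C4 double bond. By bond order is meant the Wiberg bond order in the IAO basis, by charge the IAO charge, at B3LYP-D3(BJ)/def2-SVP. The transition state is early in both paths. For the substituted carbon at oxygen path, C9-C4 stands at 25% of its change in bond order at the transition state of the substituted carbon at oxygen path, and O7-C3 stands at 16% of its change in bond order. Turning to the substituted carbon at carbon path, C9-C3 stands at 23% of its change in bond order at the transition state of the substituted carbon at carbon path, and O7-C4 stands at 24% of its change in bond order. At the transition state of the substituted carbon at carbon path, O7-C4 and C9-C3 are about equally far along.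

Charges on the reacting atoms come next. At the chlorine-bearing end, the charge on C9 at the transition state of the substituted carbon at carbon path, -0.06 e, and that at the transition state of the substituted carbon at oxygen path, -0.05 e, are about the same. The other three ring corners that form new bonds are O7 and the two alkene carbons. The substituted carbon at oxygen path shows O7 with a charge of -0.30 e at the transition state of the substituted carbon at oxygen path, C4 with a charge of -0.25 e and C3 with a charge of -0.17 e. The substituted carbon at carbon path shows O7 with a charge of -0.28 e at the transition state of the substituted carbon at carbon path, C3 with a charge of -0.21 e and C4 with a charge of -0.21 e.

Past the transition states lie the two ring products. The reaction energy in electronic energy between the separate, relaxed molecules of the two sides at ωB97M-V/def2-TZVP//B3LYP-D3(BJ)/def2-SVP in the gas phase on the substituted carbon at carbon path, -57.8 kcal/mol, is higher than that on the substituted carbon at oxygen path, -60.3 kcal/mol.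

The geometry calculations carry barriers of their own, and the barrier in electronic energy above the separated molecules at B3LYP-D3(BJ)/def2-SVP in the gas phase on the substituted carbon at carbon path, 3.2 kcal/mol, is higher than that on the substituted carbon at oxygen path, 0.0 kcal/mol.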